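Let us start with the bonds. In `C1C[C@@H:3]([O:2][CH:5]=[CH2:8])[CH:7]=[CH:1]C1` the C8-C1 bond forms and the O2-C3 bond breaks. That is all the making and breaking of single bonds there is, and you can follow the other four changes on the drawing. C5-O2 rises to a double bond, and C3-C7 rises to a double bond. C8-C5 drops to a single bond, and C7-C1 drops to a single bond. What comes out? The aldehyde `C1C[CH:3]=[CH:7][C@@H:1]([CH2:8][CH:5]=[O:2])C1`, with the side chain now attached through carbon at C1.

Count the atoms that take part: C1, C7, C3, O2, C5, C8. At the saddle point these reacting atoms form a ring of six, and its shape is a chair.

Now you need a convention for the energies, and here it is: the level is B3LYP-D3(BJ)/def2-SVP in the gas phase and the energies are given in electronic energy, unless something else is named; a barrier is counted from the reactant at its lowest located minimum. The saddle point and the minima on both sides were optimised there, and every other level is a single point on those geometries.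

Here are the questions to carry with you. How high is the barrier at the geometry's own level? What do the other two levels give for the same saddle point? By how much does the number move when the level changes?

We take the barriers one level after another. For the climb from the vinyl ether to the chair, the calculation gives a 29.7 kcal/mol barrier in electronic energy above the reactant at its lowest located minimum at B3LYP-D3(BJ)/def2-SVP in the gas phase. Next in line, it gives a 38.8 kcal/mol barrier in electronic energy above the reactant at its lowest located minimum at M06-2X/def2-SVP//B3LYP-D3(BJ)/def2-SVP in the gas phase. The third level yields a 37.0 kcal/mol barrier in electronic energy above the reactant at its lowest located minimum at ωB97X-D/def2-SVP//B3LYP-D3(BJ)/def2-SVP in the gas phase.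

And the reaction energies? For the geometry's own level the calculation gives a -14.6 kcal/mol reaction energy in electronic energy between the separate, relaxed molecules of the two sides at B3LYP-D3(BJ)/def2-SVP in the gas phase. Then comes a -13.1 kcal/mol reaction energy in electronic energy between the separate, relaxed molecules of the two sides at M06-2X/def2-SVP//B3LYP-D3(BJ)/def2-SVP in the gas phase. The third value is a -16.4 kcal/mol reaction energy in electronic energy between the separate, relaxed molecules of the two sides at ωB97X-D/def2-SVP//B3LYP-D3(BJ)/def2-SVP in the gas phase.

That leaves the shifts, in the same order of levels. According to the calculation, in electronic energy in the gas phase, the change from B3LYP-D3(BJ)/def2-SVP to M06-2X/def2-SVP//B3LYP-D3(BJ)/def2-SVP raises the barrier, counted from the reactant at its lowest located minimum, by 9.1 kcal/mol. Likewise, in electronic energy in the gas phase, the change from B3LYP-D3(BJ)/def2-SVP to ωB97X-D/def2-SVP//B3LYP-D3(BJ)/def2-SVP raises the barrier, counted from the reactant at its lowest located minimum, by 7.4 kcal/mol.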